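`F/[CH:6]=[CH:9]/[CH:7]=[CH2:4].CO/[CH:1]=[CH:5]/C=O`

How much does the barrier of this step change when only the level of theory changes?

Let us start with the bonds that have to be made, C4-C5 and C6-C1, in this reaction: `F/[CH:6]=[CH:9]/[CH:7]=[CH2:4].CO/[CH:1]=[CH:5]/C=O>>CO[C@H:1]1[C@@H:6](F)[CH:9]=[CH:7][CH2:4][C@@H:5]1C=O`. No bond is drawn as broken outright. C5-C1, C4-C7 and C9-C6 each drop to a single bond, and C7-C9 rises to a double bond. Read the two reactants slowly. In `[CH2:4]=[CH:7]/[CH:9]=[CH:6]/F` the four carbons C6, C9, C7 and C4 form a chain, with fluorine on C6. In `CO/[CH:1]=[CH:5]/C=O` C1 and C5 are joined by the double bond, with a methoxy group on C1 and a formyl group on C5. The product carries a six-membered ring of C1, C6, C9, C7, C4 and C5. As drawn, from left to right, this step is a Diels-Alder reaction.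

The saddle point and the minima on both sides were optimised at B3LYP-D3(BJ)/def2-SVP, and every other level in this answer is a single point on those geometries. At that saddle point the reacting atoms form a ring of six atoms, and the shape is exo. Now the open questions. What does going to another level do to the barrier? How high is the barrier at each level? And what about the reaction energy?

Before any energy, let us fix the terms. Here the level is B3LYP-D3(BJ)/def2-SVP in the gas phase, energies are told in electronic energy and a barrier is measured from the separated molecules, save where something else is named. For the first of the two single-point levels, in electronic energy in the gas phase, the change from B3LYP-D3(BJ)/def2-SVP to B3LYP/6-31G(d)//B3LYP-D3(BJ)/def2-SVP raises the barrier, counted from the separated molecules, by 9.6 kcal/mol. For the second, in electronic energy in the gas phase, the change from B3LYP-D3(BJ)/def2-SVP to ωB97X-D/def2-SVP//B3LYP-D3(BJ)/def2-SVP raises the barrier, counted from the separated molecules, by 3.9 kcal/mol.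

With the shifts in hand, let us take the barriers themselves, in the same order of levels. Keeping the structures of the saddle point and of the minima on both sides as B3LYP-D3(BJ)/def2-SVP gave them, the barrier in electronic energy above the separated molecules in the gas phase is 15.7 kcal/mol at B3LYP-D3(BJ)/def2-SVP, 25.3 kcal/mol at B3LYP/6-31G(d) and 19.6 kcal/mol at ωB97X-D/def2-SVP.

Now the reaction energies, which compare the two ends of the path. Starting from the geometry's own level, the step comes out with a reaction energy of -34.7 kcal/mol at B3LYP-D3(BJ)/def2-SVP in the gas phase, in electronic energy, between the separate, relaxed molecules of the two sides. With the first single-point level, the step has a reaction energy of -26.3 kcal/mol at B3LYP/6-31G(d)//B3LYP-D3(BJ)/def2-SVP in the gas phase, in electronic energy, between the separate, relaxed molecules of the two sides. With the second, it has a reaction energy of -41.8 kcal/mol at ωB97X-D/def2-SVP//B3LYP-D3(BJ)/def2-SVP in the gas phase, in electronic energy, between the separate, relaxed molecules of the two sides.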